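In `CC(C)[C@H:6]1[CH:8]=[CH:11][CH2:9][CH:3]=[CH:10]1>>CC(C)[c:6]1[cH:8][cH:11][cH:9][cH:3][cH:10]1.[H][H]`, H6-H9 is the bond to be made, and H6-C6 and C9-H9 are the two bonds to be broken.

As drawn, from left to right, this step is a loss of dihydrogen from a cyclohexa-1,4-diene to an arene.

What is the molecule on the left? It is a six-membered carbon ring with an isopropyl substituent.

What stands at the carbons that lose hydrogen? C6 bears the isopropyl group beside H6, and C9 bears a second hydrogen beside H9.

What stands on the right? One molecule is isopropylbenzene, `CC(C)[c:6]1[cH:8][cH:11][cH:9][cH:3][cH:10]1`, and the other is dihydrogen, `[H][H]`. C9 has one hydrogen on this side, and C6 has none.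

What becomes of the ring bonds? C8-C11 and C3-C10 are double bonds on the left, and C6-C8, C6-C10, C11-C9 and C9-C3 are single bonds there. On the right, each of them is a bond of the benzene ring.

Each reaction energy is taken between the separate, relaxed molecules of the two sides; all energies are electronic energies in the gas phase; the two levels differ in how the energy is computed, not in the structures: the geometries are those of B3LYP-D3(BJ)/def2-SVP.

For this step the calculation gives a reaction energy of -5.3 kcal/mol at B3LYP/def2-SVP and of -3.1 kcal/mol at B3LYP-D3(BJ)/def2-SVP, a shift of +2.2 kcal/mol.

In this class, with 117 steps counted, the same change of level shifts the reaction energy by +1.3 kcal/mol in the median, by +1.2 kcal/mol to +1.9 kcal/mol in eight of ten; this step, one of those counted, lies over that span.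

On a further step of the class, the estimate of the reaction energy at B3LYP-D3(BJ)/def2-SVP is the value at B3LYP/def2-SVP plus 1.3 kcal/mol, allowing 0.6 kcal/mol, that span's farthest reach from its median; the margin tells how well the one level can stand in for the other in this class, not how accurate either is.

On this step: -5.3 kcal/mol plus 1.3 kcal/mol gives -4.0 kcal/mol, against -3.1 kcal/mol at B3LYP-D3(BJ)/def2-SVP, 0.9 kcal/mol away, outside the margin.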